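The alkyne `C[C:6]#[C:2]c1ccccc1F` has a different group on each end of its triple bond: C2 carries a phenyl ring and C6 carries a methyl group. The phenyl ring has one fluorine, on the ring carbon next to the one joined to C2, and its other ring positions hold hydrogen. The partner, `[N-:7]=[N+:4]=[O:1]`, is nitrous oxide, a chain of three atoms with no further groups on it. N4 stands in the middle with a formal positive charge, N7 stands at one end with a formal negative charge, and O1 stands at the other end. The two ends of this chain add across the two ends of the triple bond. O1-C2 forms at the carbon with the fluorinated ring, and N7-C6 forms at the carbon with the methyl group. C2-C6 drops from a triple to a double bond, and O1-N4 drops to a single bond. The product is `C[c:6]1[n:7][n:4][o:1][c:2]1-c1ccccc1F`: a new ring of five atoms, in which C2 now bears oxygen, C6 bears nitrogen, and the formal charges on N4 and N7 are gone.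

Of this reaction's class 39 reactions are computed by us and summarised on a card (the numbers of one class's reactions, counted together); each is, as drawn, a 1,3-dipolar cycloaddition of nitrous oxide to an alkyne; without exception they pair nitrous oxide with a disubstituted alkyne. Electronic energies throughout, at ωB97M-V/def2-TZVP//B3LYP-D3(BJ)/def2-SVP in the gas phase; barriers are measured from the separated molecules. The card's median barrier is 29.0 kcal/mol, and eight of ten of its barriers lie between 27.3 kcal/mol and 30.2 kcal/mol. The card's test on itself: each member is left out in turn and given the median of the others; the mean absolute error is 1.0 kcal/mol, and 95% of the estimates lie within two kcal/mol. The estimate for this reaction is 28.9 kcal/mol: the median of the members beside it. 30.3 kcal/mol is the barrier from this reaction's own calculation. This barrier lies at the upper edge of the span in which eight of ten of the card's barriers lie, within 0.1 kcal/mol of that end. Estimate and calculation lie 1.4 kcal/mol apart, the estimate too low; on the mean the card errs by 1.0 kcal/mol, so this miss is the larger. At the saddle point, the card has O1-C2 between 2.12 Å and 2.22 Å in eight of ten reactions and estimates 2.18 Å; calculated: 2.24 Å; the card has N7-C6 between 1.98 Å and 2.07 Å in eight of ten reactions and estimates 2.04 Å; calculated: 1.98 Å.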